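Groups as drawn, in `C[C@:1]1([CH:5]=O)[CH:2]=[CH:3][CH:6]=[C:7]1c1ccc(C(F)(F)F)cc1>>C[C:1]1=[C:7](c2ccc(C(F)(F)F)cc2)[CH:6]=[CH:3][C@@H:2]1[CH:5]=O`: C1 is the one saturated carbon of the ring and carries a methyl group and a formyl group, whose carbon is C5. Its neighbours in the ring are C2, which bears a hydrogen, and C7, which bears a phenyl ring with a trifluoromethyl group para to the point of attachment. As drawn, from left to right, this step is a [1,5]-sigmatropic shift of an acyl group around a cyclopentadiene ring.

The five ring atoms run C1, C2, C3, C6, C7 and back to C1. In the reactant the two ring double bonds are C2-C3 and C6-C7, joined by the single bond C3-C6, and C1 closes the ring between C2 and C7. C3 and C6 each carry one hydrogen and no other group. The formyl group stays whole: C5 keeps its hydrogen and its oxygen, and the carbon-oxygen double bond is absent from the bonds that change. What changes is its point of attachment. C1-C5 breaks and C5-C2 forms: the formyl group passes from C1 to the adjacent ring atom C2. The ring bonds change in the same step: C1-C7 rises to a double bond, C3-C6 rises to a double bond, C2-C3 drops to a single bond, and C6-C7 drops to a single bond. In the product the saturated ring carbon is C2, bearing the formyl group and its hydrogen, while the new double bond C1-C7 carries the methyl group on C1 and the substituted phenyl ring on C7. C1 is a stereocentre in the reactant, with four different groups; in the product that role belongs to C2.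

On geometries from B3LYP-D3(BJ)/def2-SVP throughout: electronic energies in the gas phase, with barriers from the reactant at its lowest located minimum. Between B3LYP-D3(BJ)/def2-SVP and B3LYP-D3(BJ)/def2-TZVP this step's barrier moves by -0.3 kcal/mol: from 16.1 kcal/mol to 15.8 kcal/mol. Among the 136 steps of its class computed alike the median move is +0.3 kcal/mol; between -0.4 kcal/mol and +0.8 kcal/mol lie eight of ten: this step lies inside that span. A small median move, +0.3 kcal/mol: what counts on a next step of this class computed alike is the allowance, 0.7 kcal/mol around the barrier at B3LYP-D3(BJ)/def2-SVP with the median added: it held in eight of ten or more of these steps. On this step itself 16.1 kcal/mol with the median added gives 16.4 kcal/mol, 0.6 kcal/mol from the 15.8 kcal/mol at B3LYP-D3(BJ)/def2-TZVP: within that allowance; with nothing added the two barriers lie 0.3 kcal/mol apart; this step is itself among the 136 steps counted.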